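`COC(OC)/[C:3](C)=[S+:6]/[O-:5].C[C:1]#[C:9]Br>>COC(OC)[C@:3]1(C)[S:6][O:5][C:1](C)=[C:9]1Br`

`C/[C:3](c1c(F)c(F)c(F)c(F)c1F)=[S+:6]\[O-:5].C[C:1]#[C:9]Br>>C[C@@:3]1(c2c(F)c(F)c(F)c(F)c2F)[S:6][O:5][C:1](C)=[C:9]1Br`

The two reactions shown share their class: either one, taken from left to right as drawn, is a 1,3-dipolar cycloaddition of a sulfine (a thiocarbonyl oxide) to an alkyne.

The single change between the two structures is one group: a carbon bearing two methoxy groups and a hydrogen in the dimethoxymethyl member, a ring of six carbons with fluorine on five of them in the pentafluorophenyl member. On the left-hand side of each reaction stand two molecules. One is the sulfine, in which C3 is doubly bonded to S6, S6 carries a positive formal charge and is bonded to O5, and O5 carries a negative formal charge; C3 also bears a methyl group and the changed group. The other is the alkyne, with a triple bond between C1 and C9, a methyl group on C1 and bromine on C9. On the right-hand side stands one neutral molecule, a five-membered ring that runs C3, S6, O5, C1, C9 and back to C3. For both members the new bonds are the same: C3-C9 forms and O5-C1 forms. C3-S6 drops to a single bond, and C9-C1 drops to a double bond. No pair of atoms bonded on the left-hand side is parted on the right-hand side. The formal charges on S6 and O5 are gone. The changed group sits directly on C3, an atom whose bonds change: on the left-hand side on the sulfine carbon, on the right-hand side on the ring carbon bonded to S6 and C9.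

Gas phase and electronic energy are common to the four reaction energies; for both members the reaction energy is taken between the separate, relaxed molecules of the two sides, right-hand side less left-hand side; a difference of 1.0 kcal/mol or less is too close to call; above that, the lower reaction energy is the more negative or less positive one; at neither level is a structure relaxed again: reactants and products stand as optimised at B3LYP-D3(BJ)/def2-SVP. The dimethoxymethyl member has a reaction energy of -66.9 kcal/mol at B3LYP-D3(BJ)/def2-SVP, the pentafluorophenyl member one of -62.4 kcal/mol, so that the dimethoxymethyl member lies 4.5 kcal/mol lower. Taken at B3LYP-D3(BJ)/def2-TZVP, the reaction energy is -48.9 kcal/mol in the dimethoxymethyl member's case and -44.8 kcal/mol in the pentafluorophenyl member's; the difference comes to 4.1 kcal/mol, and the lower value belongs to the dimethoxymethyl member. The difference, the pentafluorophenyl member's reaction energy less the dimethoxymethyl member's, is itself a reaction energy: that of a formal exchange, the pentafluorophenyl member's reaction run forwards and the dimethoxymethyl member's run backwards. Between B3LYP-D3(BJ)/def2-SVP and B3LYP-D3(BJ)/def2-TZVP the shifts in reaction energy are +18.0 kcal/mol for the dimethoxymethyl member, +17.6 kcal/mol for the pentafluorophenyl member; with its sign, the difference is +4.5 kcal/mol before and +4.1 kcal/mol after the change, 0.4 kcal/mol apart. The count for this class covers 566 pairs built from 461 reactions: the median sizes are 18.9 kcal/mol for the shift of a reaction energy and 0.6 kcal/mol for the change of a difference; in eight pairs out of ten the change stays at 1.3 kcal/mol or less; ranking is possible at B3LYP-D3(BJ)/def2-SVP for 435 pairs: at B3LYP-D3(BJ)/def2-TZVP the ranking comes out the same in 389, opposite in none, too close to call in 46; this pair was itself counted. If a further pair from the class is to be judged, take the difference as it stands at B3LYP-D3(BJ)/def2-SVP and use that value at B3LYP-D3(BJ)/def2-TZVP: eight pairs out of ten stay within 1.3 kcal/mol; of the 435 ranked pairs the ranking survives in 389; one reaction energy alone shifts by 18.9 kcal/mol in the median, at least double the 0.6 kcal/mol of a difference; what is measured is the change of level, not the error of either level. Carried over unchanged, this pair's difference would be off by 0.4 kcal/mol, within the 1.3 kcal/mol allowed; at B3LYP-D3(BJ)/def2-SVP as at B3LYP-D3(BJ)/def2-TZVP, the lower reaction energy belongs to the dimethoxymethyl member.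

How often such an estimate holds was counted on some computed cases of the class; for further cases it may hold less often.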